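Question: which bonds change in the step `Clc1ccc([C:4]2(c3ccc(Cl)cc3)[N:3]=[N:6][CH2:2][S:7]2)cc1>>Clc1ccc([C-:4](c2ccc(Cl)cc2)[S+:7]=[CH2:2])cc1.[N:3]#[N:6]`, and how far does its barrier differ between two kinds of calculation on the same geometries?

The bonds C2-N6 and N3-C4 have to break, and the drawing has no bond that forms between atoms not already joined. The step drawn here, read from left to right, is a loss of dinitrogen from a 2,5-dihydro-1,3,4-thiadiazole to a reactive thiocarbonyl ylide, which goes on to a thiirane in the Barton-Kellogg olefination.

The reactant is a five-membered ring made of C4, N3, N6, C2 and S7. N3 and N6 are joined by a double bond, and this pair of nitrogens links C4 to C2. C4 is a quaternary ring carbon: it bears two para-chlorophenyl groups and is bonded to N3 and to S7. Each aryl ring carries its chlorine opposite the carbon attached to C4. C2 is a methylene carbon with two hydrogens, bonded to N6 and to S7. S7 is an uncharged sulfur between C2 and C4.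

In the products, N3 and N6 have left the ring as dinitrogen, and N6-N3 rises to a triple bond. C2-S7 rises to a double bond. The ring is gone: the organic product is an open chain of C2, S7 and C4, in which C2 is a terminal methylene, S7 bears a formal positive charge, and C4 bears a formal negative charge beside its two aryl groups.

On geometries from B3LYP-D3(BJ)/def2-SVP throughout: electronic energies in the gas phase, with barriers from the reactant at its lowest located minimum. At B3LYP/def2-SVP this step's barrier is 20.3 kcal/mol, at B3LYP-D3(BJ)/def2-SVP 19.4 kcal/mol: a move by -0.9 kcal/mol. The 36 steps of its class computed alike show -0.9 kcal/mol in the median for that change, eight of ten between -2.2 kcal/mol and -0.3 kcal/mol: this step lies inside that span. The class moves by -0.9 kcal/mol in the median, by less than its allowance; on a single step the median may help or not; the class's median added to the barrier at B3LYP/def2-SVP estimates the barrier at B3LYP-D3(BJ)/def2-SVP for a next step computed alike, 1.3 kcal/mol being the allowance: eight of ten or more of the steps counted came within the allowance. Left as it stands, this step's 20.3 kcal/mol at B3LYP/def2-SVP lies 0.9 kcal/mol from its barrier at B3LYP-D3(BJ)/def2-SVP; the sum comes to 19.4 kcal/mol with the median, 0.0 kcal/mol away: within the allowance. This step belongs to the 36 steps counted.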